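`COB(OC)[C@H]1C[C@H:5]2[CH:6]=[N:1][C@:3]1(C)[N:8]=[N:2]2`

C3-N8 and N2-C5 are the two bonds that have to break in `COB(OC)[C@H]1C[C@H:5]2[CH:6]=[N:1][C@:3]1(C)[N:8]=[N:2]2>>COB(OC)[C@H]1C[CH:5]=[CH:6][N:1]=[C:3]1C.[N:2]#[N:8]`, and no pair of atoms that starts apart has to be joined. As drawn, from left to right, this step is a retro-Diels-Alder loss of dinitrogen from the bicyclic adduct of an azine and an alkene.

The starting material is a cage built on two bridgehead carbons, C3 and C5. One bridge runs through N8 and N2, which are double-bonded to each other. A second bridge runs through N1 and C6, also double-bonded, with N1 on C3 and C6 on C5. The third bridge is a carbon carrying a boron with two methoxy groups, joined to C3, and a methylene joined to C5. C3 also carries a methyl group, and C5 and C6 carry one hydrogen each. Breaking C3-N8 and N2-C5 releases the N8 and N2 bridge as free dinitrogen, and the N8-N2 bond rises to a triple bond. The other product is a single ring of six atoms, five carbons and one nitrogen. In that ring, C3-N1 rises to a double bond, C5-C6 rises to a double bond, and C6-N1 drops to a single bond. C3 and C5 are drawn as stereocentres on the left and carry no stereo mark on the right.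

Only the level of the energy changes: the geometries are those of B3LYP-D3(BJ)/def2-SVP; the comparison is of electronic energies in the gas phase; by reaction energy is meant the difference between the separate, relaxed molecules of the two sides. For this step the calculation gives a reaction energy of -36.0 kcal/mol at B3LYP/def2-SVP and of -30.9 kcal/mol at B3LYP-D3(BJ)/def2-SVP; that is a shift of +5.1 kcal/mol. Among the 538 steps counted for this class, the median shift is +5.4 kcal/mol and eight of ten fall between +4.8 kcal/mol and +5.9 kcal/mol; this step, one of those counted, lies inside that span. For a further step of this class, the reaction energy at B3LYP-D3(BJ)/def2-SVP is estimated as the one at B3LYP/def2-SVP plus 5.4 kcal/mol, with a margin of 0.6 kcal/mol, as far as that span reaches from the median; it is the shift's spread that the margin measures: how near either level comes to the true value is another matter. Worked on this step, -36.0 kcal/mol plus 5.4 kcal/mol makes -30.6 kcal/mol; the calculation at B3LYP-D3(BJ)/def2-SVP has -30.9 kcal/mol; 0.3 kcal/mol apart, inside the margin.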